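What bonds change in this step, and how much should I allow on its barrier for a next step of the same class?

Start with the groups at the reacting atoms, which the reaction as drawn shows directly: `CC(C)(C)/[CH:4]=[C:2](\C)[C:8](=[OH+])[CH:7]=[CH2:1]>>CC(C)(C)[C@@H:4]1[CH2:1][CH+:7][C:8](O)=[C:2]1C`. As drawn, from left to right, this step is a Nazarov cyclisation.

The reactant is a protonated ketone. Its carbonyl carbon, C8, is joined to an oxygen that bears one hydrogen and the formal positive charge, and C8 has a carbon neighbour on each side, C2 and C7. Each of these neighbours belongs to a carbon-carbon double bond. On one side, C7 bears a hydrogen and is double-bonded to C1, a methylene end with no other group on it. On the other side, C2 bears a methyl group and is double-bonded to C4, and C4 bears a hydrogen and a tert-butyl group. Read along the skeleton, the atoms run C1, C7, C8, C2, C4, a chain of five carbons with C1 and C4 at its ends.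

The step joins those two ends. C1-C4 forms, and this new bond closes a five-membered ring. C1-C7 drops to a single bond, and C2-C4 drops to a single bond. In the product, C1 is a ring methylene, and C4 is a stereocentre bearing its hydrogen and the tert-butyl group. C7 now bears the formal positive charge along with its hydrogen, while C8 bears a hydroxyl group and shares the ring's double bond with C2, which still carries the methyl group.

Geometries from B3LYP-D3(BJ)/def2-SVP; on them electronic energies in the gas phase, barriers from the reactant at its lowest located minimum. From B3LYP/def2-SVP to B3LYP-D3(BJ)/def2-SVP this step's barrier goes from 16.6 kcal/mol to 14.3 kcal/mol: by -2.3 kcal/mol. In its class, 130 steps computed alike, the same change comes to -1.5 kcal/mol in the median and to between -2.3 kcal/mol and -0.6 kcal/mol in eight of ten: this step lies at the lower edge of that span. A next step of this class computed alike: its barrier at B3LYP/def2-SVP plus the class's median, give or take 0.9 kcal/mol, is what to expect at B3LYP-D3(BJ)/def2-SVP: it held in eight of ten or more of these steps. For this step the sum is 15.1 kcal/mol and the barrier at B3LYP-D3(BJ)/def2-SVP 14.3 kcal/mol: 0.8 kcal/mol apart, within the allowance; taken as it is, the barrier at B3LYP/def2-SVP misses that at B3LYP-D3(BJ)/def2-SVP by 2.3 kcal/mol; this step is one of the 130 steps counted.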